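Student: How do I think through this step, `CC(=C)[C@@H]1C[C@@H]2O[C@]2(/[CH:3]=[N:2]/c2ccc(F)cc2)CC1.[N:6]1([C:11]2CCCC[CH:5]=2)[C@@H](CCC1)[C:9](=O)[OH:1]>>C1CC/[C:11](=[N+:6]2\CCC[C@H]2[C:9]([O-:1])=O)[C@@H:5]([C@@H:3]([NH:2]c2ccc(cc2)F)[C@@]23O[C@H]3C[C@@H](C(=C)C)CC2)C1`, from the drawing alone?

Tutor: Begin with the bonds. Two bonds form and one breaks: C3-C5 and N2-H1 form, and H1-O1 breaks. The drawing shows an addition of a proline enamine to an imine.

Now look at what sits on those atoms. C3 is the imine carbon of the substrate: it bears one hydrogen, is doubly bonded to N2, and is attached to a carbon of the three-membered ring that contains oxygen. N2 carries a benzene ring with a fluorine on it. In the cyclohexanone proline enamine, C5 is the ring carbon doubly bonded to C11, and C11 is bonded to N6, the nitrogen of the five-membered ring. The acid group on that same ring holds O1 and H1. Between the two drawings, C11-C5 becomes single, C3-N2 drops to a single bond, and N6-C11 rises to a double bond. The product carries a positive charge on N6 and a negative charge on O1.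

Two questions are open. How long are the three reacting bonds at the transition state? And does H1 sit nearer to O1 or to N2 there?

The computed structure has lengths of 2.28 Å for C3-C5 and 1.04 Å for N2-H1 and 1.74 Å for H1-O1 in the transition structure.

One note on the next numbers: bond orders are of Wiberg's kind, by GFN2-xTB. How far has each bond changed at the transition state? The new carbon-carbon link appears as C3-C5 with a bond order of 0.33 at the transition state. Around the moving hydrogen, the calculation returns N2-H1 with a bond order of 0.82 beside H1-O1 with a bond order of 0.07. The two bonds drawn double in the reactants appear as C11-C5 with a bond order of 1.40 and C3-N2 with a bond order of 1.39. On the acid side of the enamine, the structure has N6-C11 with a bond order of 1.35 and O1-C9 with a bond order of 1.45.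

How high does the barrier lie? For the energies, counting starts at the complex of the two partners, with gas-phase electronic energy, except where stated. OrbMol v2 (a neural network potential) supplied both energies and geometries. In the calculation this step has a barrier of 27.8 kcal/mol. The path began from a single initial conformer.

And where does the step finish? The computed step has a 10.4 kcal/mol reaction energy, from start to end of the path. The potential imitates ωB97M-V in def2-TZVPD. One shift fitted to DFT on similar steps lowered the energy of the saddle point by three tenths of a kcal/mol.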